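Set two reactions side by side: the propyl member, `CC(=O)[C:7](C)=[N+:1]=[N-:9].CCC[C:2]#[N:4]>>CCC[C:2]1=[N:4][N:9]=[N:1][C@:7]1(C)C(C)=O`, and the trifluoromethyl member, `CC(=O)[C:7](C)=[N+:1]=[N-:9].FC(F)(F)[C:2]#[N:4]>>CC(=O)[C@@:7]1(C)[N:1]=[N:9][N:4]=[C:2]1C(F)(F)F`. Both start from the same partner, `CC(=O)[C:7](C)=[N+:1]=[N-:9]`, and they differ in the nitrile that it meets, `CCC[C:2]#[N:4]` in one case and `[N:4]#[C:2]C(F)(F)F` in the other. The labels show what the two reactions share. C7 is the carbon of the diazo unit and bears a methyl group and an acetyl group; N1 is bonded to C7, and N9 is the terminal nitrogen. C2 and N4 are the carbon and the nitrogen of the cyano group. Two bonds form, C7-C2 and N9-N4, and the atoms C7, N1, N9, N4 and C2 close into a ring. C7-N1 drops to a single bond, and the drawn ring holds C2-N4 as a double bond. Two further reactions carry the same labels: the 1,3-dioxolan-2-yl member, `CC(=O)[C:7](C)=[N+:1]=[N-:9].C1COC([C:2]#[N:4])O1>>CC(=O)[C@:7]1(C)[N:1]=[N:9][N:4]=[C:2]1C1OCCO1`, and the methoxymethyl member, `CC(=O)[C:7](C)=[N+:1]=[N-:9].COC[C:2]#[N:4]>>COC[C:2]1=[N:4][N:9]=[N:1][C@@:7]1(C)C(C)=O`. In each of the four, the reacting atoms form a ring of five atoms at the transition state.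

What varies is the group on C2, and C2 is itself a reacting atom. The difference lies in the carbon of that group that is bonded to C2. In the propyl member this carbon bears only carbon and hydrogen. In the methoxymethyl member it bears one oxygen. In the 1,3-dioxolan-2-yl member it bears two oxygens, both within a ring of five atoms. In the trifluoromethyl member it bears three fluorines. Two members thus carry oxygen at this carbon, one carries fluorine, and one carries neither. How high is the climb for each of the four? Which other quantity changes from member to member along with it?

Energies enter from here on, and unless the sentence names something else, read every energy as electronic energy at ωB97M-V/def2-TZVP on geometries from B3LYP-D3(BJ)/def2-SVP in the gas phase and every barrier as measured from the separated molecules. The calculation places the four members in rising order of the barrier in electronic energy above the separated molecules at ωB97M-V/def2-TZVP//B3LYP-D3(BJ)/def2-SVP in the gas phase: the trifluoromethyl member, 16.0 kcal/mol; the 1,3-dioxolan-2-yl member, 19.1 kcal/mol; the methoxymethyl member, 22.0 kcal/mol; the propyl member, 24.1 kcal/mol. The spread amounts to a range of 8.1 kcal/mol between the lowest and the highest value of the barrier in electronic energy above the separated molecules at ωB97M-V/def2-TZVP//B3LYP-D3(BJ)/def2-SVP in the gas phase in the series.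

Attention now turns to the transition state itself, and the bond orders are of Wiberg's kind, in the IAO basis and the charges are IAO charges, at B3LYP-D3(BJ)/def2-SVP. How far has the reaction come at this point? The transition state is early in all four members. The two forming bonds have made 40% of their change in bond order on average at the transition state of the propyl member, and the two forming bonds have made 38% of their change in bond order on average at the transition state of the 1,3-dioxolan-2-yl member. Likewise, the two forming bonds have made 40% of their change in bond order on average at the transition state of the methoxymethyl member, and the two forming bonds have made 37% of their change in bond order on average at the transition state of the trifluoromethyl member. Which of the two new bonds has come further in the trifluoromethyl member? At the transition state of the trifluoromethyl member, C7-C2 is further along than N9-N4.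

How evenly do the two bonds change across the series? The computed structures have a synchronicity of 0.83 at the transition state of the propyl member and a synchronicity of 0.78 at the transition state of the 1,3-dioxolan-2-yl member. The remaining pair has a synchronicity of 0.81 at the transition state of the methoxymethyl member and a synchronicity of 0.77 at the transition state of the trifluoromethyl member. The distance between the two carbons offers one further measure of the geometry. The optimised geometries have C7-C2 at 1.99 Å at the transition state of the propyl member and C7-C2 at 1.97 Å at the transition state of the 1,3-dioxolan-2-yl member. The remaining pair shows C7-C2 at 1.97 Å at the transition state of the methoxymethyl member and C7-C2 at 1.99 Å at the transition state of the trifluoromethyl member.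

The whole step comes next, from the two separate reactants to the relaxed ring. Computed in this way, the members stand in rising order of the reaction energy in electronic energy between the separate, relaxed molecules of the two sides at ωB97M-V/def2-TZVP//B3LYP-D3(BJ)/def2-SVP in the gas phase: the trifluoromethyl member, -14.5 kcal/mol, and the 1,3-dioxolan-2-yl member, -13.5 kcal/mol, about the same; the methoxymethyl member, -9.2 kcal/mol; the propyl member, -7.7 kcal/mol. Does the reaction energy go along with the barrier here?

Among the four members, in every pair that differs in both, the lower barrier in electronic energy above the separated molecules at ωB97M-V/def2-TZVP//B3LYP-D3(BJ)/def2-SVP in the gas phase goes with the lower reaction energy between the separate, relaxed molecules of the two sides; in one further pair the barrier differs though the reaction energy does not.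

The next quantity is the charge on the atoms of the cyano group. In rising order of the charge on N4 at the transition state: the propyl member, -0.31 e, and the 1,3-dioxolan-2-yl member, -0.30 e, and the methoxymethyl member, -0.30 e, about the same; the trifluoromethyl member, -0.26 e. On C2, the carbon of the same group, the optimised structures carry 0.09 e on C2 at the transition state of the propyl member and 0.03 e on C2 at the transition state of the 1,3-dioxolan-2-yl member. The other two carry 0.06 e on C2 at the transition state of the methoxymethyl member and 0.01 e on C2 at the transition state of the trifluoromethyl member. Does the charge on C2 at the transition state go along with the barrier?

Among the four members, in every pair that differs in both, the lower barrier in electronic energy above the separated molecules at ωB97M-V/def2-TZVP//B3LYP-D3(BJ)/def2-SVP in the gas phase goes with the less positive charge on C2 at the transition state; in one further pair the barrier differs though that charge does not.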